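Let us put the reaction on the board and read it before we reach for any energy. The first member is drawn as `C/[C:3](C1OCCO1)=[S+:2]\[O-:1].FC(F)(F)[C:6]#[CH:4]>>C[C@@:3]1(C2OCCO2)[S:2][O:1][C:6](C(F)(F)F)=[CH:4]1`. The second member starts from `C/[C:3](c1cccc(Cl)c1)=[S+:2]\[O-:1]` and the same alkyne.

On the left we have a carbon-sulfur-oxygen unit. C3 is double-bonded to S2, S2 carries the formal positive charge, and O1 carries the formal negative one. C3 also holds a methyl group and the group that we vary. The alkyne has a hydrogen on C4 and the trifluoromethyl group on C6. On the right stands a five-membered ring of C3, S2, O1, C6 and C4. Two bonds form, C3-C4 and O1-C6, while C3-S2 drops to a single bond and C4-C6 drops from a triple to a double bond.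

The one change sits on C3. In one member C3 carries the 1,3-dioxolan-2-yl group, and in the other it carries the 3-chlorophenyl group. So the varied group stands directly on an atom that gains a bond.

What should that group do to the barrier? The forecaster reasoned that the 3-chlorophenyl ring would be conjugated with the carbon-sulfur double bond in the reactant. It reasoned that C3 would pyramidalize at the transition state and that this conjugation would be lost and paid for in the barrier. The forecaster argued that the saturated 1,3-dioxolan-2-yl group would have no conjugation to sacrifice. The forecaster expected the 1,3-dioxolan-2-yl member to have the lower barrier. The forecaster judged that the gap would be the one typical of removing an aryl conjugation from a dipole terminus.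

We need energies now. Energies are given in electronic energy at ωB97M-V/def2-TZVP//B3LYP-D3(BJ)/def2-SVP in the gas phase, unless something else is named, and a barrier is counted from the separated molecules. First, the order of the two barriers. The blind forecast that the 1,3-dioxolan-2-yl member would have the lower barrier does not hold: the barrier in electronic energy above the separated molecules at ωB97M-V/def2-TZVP//B3LYP-D3(BJ)/def2-SVP in the gas phase for the 1,3-dioxolan-2-yl member, 20.6 kcal/mol, is higher than that for the 3-chlorophenyl member, 19.5 kcal/mol. Now the size of the gap. The blind forecast of 2.0 kcal/mol for the gap by which the 1,3-dioxolan-2-yl member would lie below the other, both barriers taken in electronic energy above the separated molecules at ωB97M-V/def2-TZVP//B3LYP-D3(BJ)/def2-SVP in the gas phase, came out 3.1 kcal/mol too large. Going from one member to the other, the barrier in electronic energy above the separated molecules at ωB97M-V/def2-TZVP//B3LYP-D3(BJ)/def2-SVP in the gas phase of the 3-chlorophenyl member lies 1.1 kcal/mol below that of the 1,3-dioxolan-2-yl member.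

Now we look at the two transition states, one bond at a time. The group stands on C3. The next bond to ask about is C3-C4. In the optimised structures, C3-C4 at the transition state of the 3-chlorophenyl member, 2.25 Å, is longer than that bond at the transition state of the 1,3-dioxolan-2-yl member, 2.21 Å. We then cross the ring to the other new bond, which joins the oxygen to the carbon bearing the trifluoromethyl group. At that end, O1-C6 at the transition state of the 3-chlorophenyl member, 2.08 Å, is shorter than that bond at the transition state of the 1,3-dioxolan-2-yl member, 2.12 Å.

Next we want a measure of the bonds themselves. The bond orders are of Wiberg's kind, in the IAO basis, at B3LYP-D3(BJ)/def2-SVP. How far has each bond come? The two members are about the same in the share of its change in bond order that C3-C4 has made and the share of its change in bond order that O1-C6 has made, all at the transition state. And where on the path does the saddle point stand? The transition state is early in both members.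

Then we walk on to where the step ends, at the closed ring. The reaction energy in electronic energy between the separate, relaxed molecules of the two sides at ωB97M-V/def2-TZVP//B3LYP-D3(BJ)/def2-SVP in the gas phase for the 1,3-dioxolan-2-yl member, -56.9 kcal/mol, is lower than that for the 3-chlorophenyl member, -52.0 kcal/mol.

Finally we take the two barriers once more, with the method that gave the geometries. The barrier in electronic energy above the separated molecules at B3LYP-D3(BJ)/def2-SVP in the gas phase for the 1,3-dioxolan-2-yl member, 10.7 kcal/mol, and that for the 3-chlorophenyl member, 10.5 kcal/mol, are about the same.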